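We start with what stands on the board: `C[N+:2](C)(C)[N-:5][C:9](=[O:8])[CH2:4]C1OCCO1>>C[N:2](C)C.C1COC([CH2:4][N:5]=[C:9]=[O:8])O1`. On the left, N2 carries three methyl groups and a formal positive charge. N5 sits next to it with a formal negative charge, and N5 is also bonded to the carbonyl carbon C9, which holds O8. On its other side C9 carries the methylene carbon C4, and C4 in turn bears a ring. That ring has five atoms, two of them oxygen, and it stands unchanged on both sides of the arrow. On the right we find the free amine and a chain in which C4 sits on N5, with C9 double-bonded to both N5 and O8.

As drawn, from left to right, this step is a Curtius-type rearrangement of an N-acyl aminimide, the carbon group passing from the acyl carbon to nitrogen as the tertiary amine leaves.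

Going through the labels, C4-N5 forms, C4-C9 breaks, N5-N2 breaks, and C9-N5 rises to a double bond. How high is the saddle point on this path? And when we say "the barrier", which number do we mean, given that one saddle point can carry several? How far does that number move with the kind of energy, the method and the medium?

What follows is electronic energy at ωB97M-V/def2-TZVP on geometries from B3LYP-D3(BJ)/def2-SVP in the gas phase, with each barrier counted from the reactant at its lowest located minimum, wherever nothing else is named. For this step the calculation finds a 39.5 kcal/mol barrier at ωB97M-V/def2-TZVP//B3LYP-D3(BJ)/def2-SVP in the gas phase, in electronic energy, above the reactant at its lowest located minimum.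

Now we walk along the kinds of energy, one column at a time, starting from that bare electronic number. The first new column holds a 35.5 kcal/mol barrier at ωB97M-V/def2-TZVP//B3LYP-D3(BJ)/def2-SVP in the gas phase, in electronic energy with zero-point energy, above the reactant at its lowest located minimum. The next one holds a 36.5 kcal/mol barrier at ωB97M-V/def2-TZVP//B3LYP-D3(BJ)/def2-SVP in the gas phase, in enthalpy, above the reactant at its lowest located minimum. Then we reach a 33.5 kcal/mol barrier at ωB97M-V/def2-TZVP//B3LYP-D3(BJ)/def2-SVP in the gas phase, in free energy (harmonic, 1 atm), above the reactant at its lowest located minimum. A different handling of the low modes brings us to a 34.1 kcal/mol barrier at ωB97M-V/def2-TZVP//B3LYP-D3(BJ)/def2-SVP in the gas phase, in free energy (low modes after Grimme, 1 atm), above the reactant at its lowest located minimum.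

The standard state of a free energy for a dissolved species is the fixed reference concentration at which that species is taken to be present. Under that reference we write a 33.5 kcal/mol barrier at ωB97M-V/def2-TZVP//B3LYP-D3(BJ)/def2-SVP in the gas phase, in free energy (harmonic, 1 M), above the reactant at its lowest located minimum. The column with the other handling of the low modes carries a 34.1 kcal/mol barrier at ωB97M-V/def2-TZVP//B3LYP-D3(BJ)/def2-SVP in the gas phase, in free energy (low modes after Grimme, 1 M), above the reactant at its lowest located minimum.

Next we leave the structures where they are and change only the method. One set of structures, the saddle point and the minima on both sides as optimised at B3LYP-D3(BJ)/def2-SVP, gives a barrier in electronic energy above the reactant at its lowest located minimum in the gas phase of 35.6 kcal/mol at B3LYP-D3(BJ)/def2-SVP, 40.3 kcal/mol at M06-2X/6-311+G(d,p), 40.3 kcal/mol at PBE0-D3(BJ)/def2-SVP and 39.5 kcal/mol at ωB97M-V/def2-TZVP. We now mark two of these against the level that made the geometries. Set against B3LYP-D3(BJ)/def2-SVP, M06-2X/6-311+G(d,p)//B3LYP-D3(BJ)/def2-SVP raises the barrier, counted from the reactant at its lowest located minimum, by 4.7 kcal/mol; both barriers are in electronic energy in the gas phase. Set against B3LYP-D3(BJ)/def2-SVP, PBE0-D3(BJ)/def2-SVP//B3LYP-D3(BJ)/def2-SVP raises the barrier, counted from the reactant at its lowest located minimum, by 4.7 kcal/mol; both barriers are in electronic energy in the gas phase.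

Last on the board comes the medium, with two continuum models for each of two solvents. For the first solvent, the barrier, counted from the reactant at its lowest located minimum, rises by 6.1 kcal/mol on the way from the gas phase into a conductor-like polarizable continuum model of acetonitrile, at B3LYP-D3(BJ)/def2-SVP, in electronic energy, and the barrier, counted from the reactant at its lowest located minimum, rises by 5.5 kcal/mol on the way from the gas phase into the SMD (solvation model based on density) continuum model of acetonitrile, at B3LYP-D3(BJ)/def2-SVP, in electronic energy. For the second solvent, the barrier, counted from the reactant at its lowest located minimum, rises by 3.3 kcal/mol on the way from the gas phase into a conductor-like polarizable continuum model of toluene, at B3LYP-D3(BJ)/def2-SVP, in electronic energy, and the barrier, counted from the reactant at its lowest located minimum, rises by 2.3 kcal/mol on the way from the gas phase into the SMD (solvation model based on density) continuum model of toluene, at B3LYP-D3(BJ)/def2-SVP, in electronic energy.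

Where does the step lead? The step has a reaction energy of -27.0 kcal/mol at B3LYP-D3(BJ)/def2-SVP in the gas phase, in electronic energy, between the minima at the two ends of the path. The step also has a reaction energy of -21.3 kcal/mol at ωB97M-V/def2-TZVP//B3LYP-D3(BJ)/def2-SVP in the gas phase, in electronic energy, between the minima at the two ends of the path.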